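What has to change in `[H]/[N:6]=[C:9](\[C:7](=O)O)[CH:8]=[C:1](N)N` to reach `N[C:1](N)([C:7](=O)O)[CH:8]=[C:9]=[NH:6]`? One bond forms, C7-C1, and one bond breaks, C7-C9. C7 is the carbon of the carboxylic acid group. In the reactant it stands on C9, the carbon that also carries the imine nitrogen N6. In the product it stands on C1, the carbon with the two amino groups. The acid group thus moves from one end of the three-carbon chain C9, C8, C1 to the other end, with C8 between the two ends. Along the chain the drawing changes as well. C1-C8 drops to a single bond. C9-C8 rises to a double bond. C9-N6 is drawn double on both sides of the arrow.

What does the saddle point look like? Four of the five labelled atoms form a ring there, and one of the changing bonds lies outside that ring.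

Before any energy is quoted, a sceptic asks what the number means and where the structures come from. They were optimised at B3LYP-D3(BJ)/def2-SVP, and the convention is this: unless something else is named, an energy here is an electronic energy at B3LYP-D3(BJ)/def2-SVP in the gas phase, and a barrier is counted from the minimum at the reactant end of the path.

Now the open questions. How far does the barrier of this one step depend on the level that evaluates it? What does the dispersion term contribute? What do the two other levels with their own basis set say of the same saddle point and the same minima?

The dispersion term comes first, and the answer is that at B3LYP-D3(BJ)/def2-SVP, in electronic energy, the D3(BJ) dispersion term lowers the barrier, counted from the minimum at the reactant end of the path, by 1.4 kcal/mol.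

Next in line is a change of both method and basis set, where in electronic energy in the gas phase, the change from B3LYP-D3(BJ)/def2-SVP to M06-2X/def2-TZVP//B3LYP-D3(BJ)/def2-SVP moves the barrier, counted from the minimum at the reactant end of the path, by 0.1 kcal/mol, which counts as about the same.

For the remaining level the same question is put, and in electronic energy in the gas phase, the change from B3LYP-D3(BJ)/def2-SVP to ωB97M-V/def2-TZVP//B3LYP-D3(BJ)/def2-SVP moves the barrier, counted from the minimum at the reactant end of the path, by 0.3 kcal/mol, which counts as about the same.

How high, then, is the barrier itself at each of these levels? Computed side by side, keeping the structures of the saddle point and of the minima on both sides as B3LYP-D3(BJ)/def2-SVP gave them, the barrier in electronic energy above the minimum at the reactant end of the path in the gas phase is 71.0 kcal/mol at B3LYP-D3(BJ)/def2-SVP, 72.3 kcal/mol at B3LYP/def2-SVP, 71.1 kcal/mol at M06-2X/def2-TZVP and 70.6 kcal/mol at ωB97M-V/def2-TZVP.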